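A: Bonds to make and break in `CO[C:1](=[O:6])[N-:9][N+:2]#[C:5]c1c(F)c(F)c(F)c(F)c1F>>CO[c:1]1[o:6][c:5](-c2c(F)c(F)c(F)c(F)c2F)[n:2][n:9]1`: C5-O6 forms, and every other link between atoms stays in place. The step drawn here, read from left to right, is a ring closure of an N-acyl nitrile imine to a 1,3,4-oxadiazole. The ring closes through the carbonyl oxygen of the alkoxycarbonyl group on nitrogen, not through that group's alkoxy oxygen.

B: What else has to change in the drawing?

A: The product ring has five atoms. Written with localised double bonds, the ring has N9-C1 risen to a double bond, C1-O6 dropped to a single bond and C5-N2 dropped to a double bond.

B: Which groups sit on the reacting atoms?

A: C5 carries the pentafluorophenyl ring and C1 the methoxy group. The reactant has its formal negative charge on N9 and its formal positive charge on N2, with O6 on the carbonyl carbon C1.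

B: O6 has to reach C5, then. How close are they when the system crosses the saddle?

A: The optimised structure shows a C5-O6 distance of 2.15 Å at the transition state, set beside a C5-O6 distance of 1.38 Å at the product end of the path.

B: How much bond is there at that point, and what do the ring neighbours look like?

A: By bond order is meant the Wiberg bond order in the IAO basis, by charge the IAO charge, at B3LYP-D3(BJ)/def2-SVP. The transition state carries a bond order of 0.26 for C5-O6 at the transition state, and C5-O6 has made 22% of its change in bond order. Around the ring the same structure has a bond order of 1.21 for N9-C1, a bond order of 2.11 for C5-N2 and a bond order of 1.53 for C1-O6. The transition state is early.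

B: Does the charge on the two ends shift on the way there?

A: For the carbon end the calculation has C5 with a charge of 0.07 e at the reactant end of the path and C5 with a charge of 0.16 e at the transition state. For the oxygen end it has O6 with a charge of -0.50 e at the reactant end of the path and O6 with a charge of -0.48 e at the transition state.

B: Is there an intermediate along the way?

A: The path runs in two stages through a single transition state, with no minimum between them.

B: How high is the transition state?

A: Here the level is ωB97M-V/def2-TZVP//B3LYP-D3(BJ)/def2-SVP in the gas phase, energies are told in free energy (harmonic, 1 M) and a barrier is measured from the minimum at the reactant end of the path, save where something else is named. The climb in the calculation comes to an 8.9 kcal/mol barrier at ωB97M-V/def2-TZVP//B3LYP-D3(BJ)/def2-SVP in the gas phase, in free energy (harmonic, 1 M), above the minimum at the reactant end of the path.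

B: Does a continuum medium move that?

A: At B3LYP-D3(BJ)/def2-SVP, in electronic energy, the SMD (solvation model based on density) continuum model of acetonitrile in place of the gas phase moves the barrier, counted from the minimum at the reactant end of the path, by 0.1 kcal/mol: the two values count as about the same.

B: And where does the step end?

A: The calculation closes the step with a -23.3 kcal/mol reaction energy at ωB97M-V/def2-TZVP//B3LYP-D3(BJ)/def2-SVP in the gas phase, in free energy (harmonic, 1 M), between the minima at the two ends of the path.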